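`[Rh+2:6]<-1<-2<-3<-4(<-[c]5([c]1(C)[c]2([c-]3([c]54C)C)C)C)([O:2]C(=[O:3])C(C)(C)C)<-[n:4]1c(-c2cccc([cH:1]2)O)cc(cc1-c1sccc1)-c1cc(ccc1)Cl`

You asked which groups sit next to Rh6 and what this step costs, and the groups come first, in the step drawn here: `[Rh+2:6]<-1<-2<-3<-4(<-[c]5([c]1(C)[c]2([c-]3([c]54C)C)C)C)([O:2]C(=[O:3])C(C)(C)C)<-[n:4]1c(-c2cccc([cH:1]2)O)cc(cc1-c1sccc1)-c1cc(ccc1)Cl>>[Rh+2:6]<-1<-2<-3<-45(<-[n:4]6c(cc(cc6-c6cccc([c:1]56)O)-c5cccc(Cl)c5)-c5sccc5)(<-[c]5(C)[c]4(C)[c-]1([c]3([c]52C)C)C)<-[O:2]=C(C(C)(C)C)[OH:3]`. The ligands on Rh6 at the start include pentamethylcyclopentadienyl and pivalate. Pyridine nitrogen N4 sits on Rh6 as well. The pyridine ring holds a thienyl ring on one carbon beside N4 and the hydroxyl-bearing benzene ring of C1 on the other, and C1 lies between the ring junction and the carbon carrying that hydroxyl. Arrows mark atoms through which ligands lend electrons to the metal, and arrows from neighbouring carbons stand for one side-on hold. At the start C1 touches Rh6, although the drawing gives no bond. In kind, the step is a metalation of an aromatic carbon by rhodium, with the proton passed to a bound carboxylate. By the drawing, Rh6-C1 and H1-O3 form, and C1-H1 breaks. OrbMol v2 (a neural network potential) gave the geometries and energies. The complex holds one positive charge in all, and the counterion was left out. This is one step of the cycle, from a complex taken as already formed. The start is the form with one carboxylate arm free, and the cost of getting there from the chelate is not counted.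

The forecaster worked blind: it saw a note on the starting form, the drawing and the kind of step, and no number. The forecaster reasoned that a cationic, electron-poor rhodium with C1 already in contact needed no extra payment for a free site, leaving a modest barrier for passing H1 to O3 through a cyclic arrangement. It weighed the bulky pivalate as a slightly stronger base than a small carboxylate, and the neighbouring hydroxyl oxygen as a mild acidifier of the hydrogen on C1, against crowding at that position and the thienyl group pressing on the methylated ring and twisting the pyridine away from the planarity the metallacycle needed. It judged that these effects partly cancelled. For the product it counted a strong Rh6-C1 bond and a chelate, with the neutral acid still held through O2, against the lost anionic oxygen bond and ring strain at the thienyl group, and it settled on a step nearly thermoneutral and slightly downhill. It pictured a saddle late in metal-carbon bonding, with Rh6-C1 almost formed and H1 roughly shared between C1 and O3.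

Now for what the calculation found, atom by atom. OrbMol v2 approximates ωB97M-V/def2-TZVPD; a small network taught at this level on like steps corrected its electronic energies. Zero-point energy is not part of the electronic energies, and a hydrogen moves in this step. The measure is gas-phase electronic energy, from the first minimum. The step climbs over a 5.6 kcal/mol barrier. The barrier belongs to a single initial conformer. For the barrier the forecast stood at 11.0 kcal/mol, 5.4 kcal/mol too high. The second minimum sits 9.7 kcal/mol below the first. The guess for the end minus the start, -2.0 kcal/mol, was 7.7 kcal/mol too high. The profile also carries a return barrier of 15.3 kcal/mol.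

Follow the metal and its new carbon partner first. In the starting form Rh6-C1 is 2.54 Å, at the top of the barrier 2.19 Å, in the final form 2.03 Å. For Rh6-C1 in the transition structure the guess, 2.19 Å, equals what was computed. The hydrogen H1 is the next atom to follow. C1-H1 is 1.09 Å in the starting form and 1.29 Å at the top of the barrier. At the top of the barrier H1-O3 is 1.33 Å, in the final form 0.98 Å. The guess for C1-H1 at the saddle point, 1.33 Å, was 0.04 Å too long. At the top of the barrier the angle C1-H1-O3 comes to 172°. The last check is the frame around the metal. In the starting form Rh6-O2 is 2.07 Å, at the top of the barrier 2.12 Å, in the final form 2.18 Å. Rh6-N4 is 2.17 Å in the starting form, 2.18 Å at the top of the barrier and 2.17 Å in the final form. The angle N4-Rh6-C1 is 77° at the top of the barrier and 79° in the final form. At the top of the barrier the angle O2-Rh6-C1 comes to 93°.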